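`COC(=O)[CH:6]=[N+:1]=[N-:8].C[C:9](C1CC1)=[S:3]`

The reacting carbon C6 of `COC(=O)[CH:6]=[N+:1]=[N-:8]` bears an ester group and one hydrogen and is doubly bonded to N1, which carries a formal positive charge; N1 is doubly bonded in turn to the terminal nitrogen N8, which carries a formal negative charge. In the second reactant, `C[C:9](C1CC1)=[S:3]`, the thiocarbonyl carbon C9 bears a methyl group and a cyclopropyl ring and is doubly bonded to the sulfur atom S3. The whole step as drawn is `COC(=O)[CH:6]=[N+:1]=[N-:8].C[C:9](C1CC1)=[S:3]>>COC(=O)[C@@H:6]1[N:1]=[N:8][C@@:9](C)(C2CC2)[S:3]1`. The step drawn here, read from left to right, is a 1,3-dipolar cycloaddition of a diazo compound to a thiocarbonyl group. The single product, `COC(=O)[C@@H:6]1[N:1]=[N:8][C@@:9](C)(C2CC2)[S:3]1`, is a neutral molecule with a five-membered ring made up of C6, N1, N8, C9 and S3. Two bonds are new on the product side: C6-S3 links the former diazo carbon to sulfur, and N8-C9 links the terminal nitrogen to the former thiocarbonyl carbon. C6-N1 drops to a single bond, and S3-C9 drops to a single bond. The formal charges on N1 and N8 are gone. In the product, C6 bears the ester group, its hydrogen, N1 and S3, whereas C9 bears the methyl group, the cyclopropyl ring, N8 and S3. Each of these two ring carbons is a stereocentre, and the drawing specifies the configuration at both. Only the level of the energy changes: the geometries are those of B3LYP-D3(BJ)/def2-SVP; a reaction energy is the difference between the separate, relaxed molecules of the two sides; the energies are electronic, in the gas phase. At B3LYP-D3(BJ)/def2-SVP this step's reaction energy is -19.4 kcal/mol; at B3LYP-D3(BJ)/def2-TZVP it is -15.0 kcal/mol; the shift is +4.4 kcal/mol. Over 71 counted steps of this class, the shift has its median at +3.5 kcal/mol; +2.7 kcal/mol to +4.6 kcal/mol holds eight of ten; this step is among those counted and lies inside that span. With a further step of this class in hand, its reaction energy at B3LYP-D3(BJ)/def2-SVP plus 3.5 kcal/mol stands for the one at B3LYP-D3(BJ)/def2-TZVP, with a margin of 1.1 kcal/mol, as far as that span reaches from the median; the margin tells how well the one level can stand in for the other in this class, not how accurate either is. This step by the rule: -19.4 kcal/mol plus 3.5 kcal/mol comes to -15.9 kcal/mol, against -15.0 kcal/mol at B3LYP-D3(BJ)/def2-TZVP; 0.9 kcal/mol apart, inside the margin. For steps of this kind the more reliable ωB97M-V/def2-TZVP puts the reaction energy about 9 kcal/mol lower than B3LYP-D3(BJ)/def2-TZVP does, which would make it about -24 kcal/mol for this step.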